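Right, I start from the drawing: `C[N+:5](=[CH2:3])[C-:8](C#N)[C:7](CC#N)=[O:2]>>C[N:5]1[CH2:3][O:2][C:7](CC#N)=[C:8]1C#N`. One bond has to be made: C3-O2 forms. Nothing has to break outright. The other changes are in bond type. N5-C3 drops to a single bond. C7-O2 drops to a single bond. C8-C7 rises to a double bond.

I check the ends. In the reactant, N5 carries a positive formal charge and a methyl group, and C3 is a methylene end on it. C8 carries a negative formal charge and a cyano group, and it links N5 to C7. C7 holds the cyanomethyl group and the oxygen O2. In the product the formal charges are gone. The product as drawn holds a five-membered ring. The step drawn here, read from left to right, is a ring closure of an acyl azomethine ylide to a 4-oxazoline.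

Now the open questions. How high is the saddle point? Does that number move when I change the kind of energy? Does it move when I change the zero? I take them in turn.

I need a convention before I quote anything: energies are given in electronic energy at ωB97M-V/def2-TZVP//B3LYP-D3(BJ)/def2-SVP in the gas phase, unless something else is named, and a barrier is counted from the reactant at its lowest located minimum. On that footing, the closure has an 8.6 kcal/mol barrier in electronic energy above the reactant at its lowest located minimum at ωB97M-V/def2-TZVP//B3LYP-D3(BJ)/def2-SVP in the gas phase.

I go up the ladder of energies, one rung at a time. With the vibrational ground state included, I find an 8.4 kcal/mol barrier in electronic energy with zero-point energy above the reactant at its lowest located minimum at ωB97M-V/def2-TZVP//B3LYP-D3(BJ)/def2-SVP in the gas phase. Enthalpy is the next rung, and there I have an 8.0 kcal/mol barrier in enthalpy above the reactant at its lowest located minimum at ωB97M-V/def2-TZVP//B3LYP-D3(BJ)/def2-SVP in the gas phase. How far does that rung move things? Going from electronic energy to enthalpy at B3LYP-D3(BJ)/def2-SVP in the gas phase moves the barrier, counted from the reactant at its lowest located minimum, by 0.6 kcal/mol, which counts as about the same.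

Now free energy, where the calculation has an 8.9 kcal/mol barrier in free energy (harmonic, 1 atm) above the reactant at its lowest located minimum at ωB97M-V/def2-TZVP//B3LYP-D3(BJ)/def2-SVP in the gas phase. And the shift for this rung? Going from electronic energy to free energy (harmonic, 1 atm) at B3LYP-D3(BJ)/def2-SVP in the gas phase moves the barrier, counted from the reactant at its lowest located minimum, by 0.3 kcal/mol, which counts as about the same. I change the treatment of the low modes and get an 8.7 kcal/mol barrier in free energy (low modes after Grimme, 1 atm) above the reactant at its lowest located minimum at ωB97M-V/def2-TZVP//B3LYP-D3(BJ)/def2-SVP in the gas phase.

One choice remains on this ladder. The standard state of a free energy for a dissolved species is the reference concentration at which that species is counted, in place of a reference pressure. With that change on the harmonic route, I reach an 8.9 kcal/mol barrier in free energy (harmonic, 1 M) above the reactant at its lowest located minimum at ωB97M-V/def2-TZVP//B3LYP-D3(BJ)/def2-SVP in the gas phase. On the route with the low modes treated after Grimme, I reach an 8.7 kcal/mol barrier in free energy (low modes after Grimme, 1 M) above the reactant at its lowest located minimum at ωB97M-V/def2-TZVP//B3LYP-D3(BJ)/def2-SVP in the gas phase.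

Next, the zero. There is one molecule here, so I have no pair of partners to separate. The minimum at the reactant end of the path is a starting point of its own. Counted from there, the step has an 8.6 kcal/mol barrier in electronic energy above the minimum at the reactant end of the path at ωB97M-V/def2-TZVP//B3LYP-D3(BJ)/def2-SVP in the gas phase.

Where does the step lead? The ring closure has a -6.5 kcal/mol reaction energy in electronic energy between the minima at the two ends of the path at ωB97M-V/def2-TZVP//B3LYP-D3(BJ)/def2-SVP in the gas phase. I also note a -0.1 kcal/mol reaction energy in electronic energy between the minima at the two ends of the path at B3LYP-D3(BJ)/def2-SVP in the gas phase.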